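The bonds to be made and broken come straight off the drawing, `CC[N+:6](=[CH2:8])[O-:3].CCC[C:2]#[N:1]>>CCC[C:2]1=[N:1][CH2:8][N:6](CC)[O:3]1`: C8-N1 and O3-C2 are the two to make, and C8-N6 and N1-C2 are the two multiple bonds that give up a bond.

The step drawn here, read from left to right, is a 1,3-dipolar cycloaddition of a nitrone to a cyano group.

The left side holds two separate molecules. One of them, `CC[N+:6](=[CH2:8])[O-:3]`, is the nitrone. C8 is its methylene end, with two hydrogens and a double bond to N6. N6 carries an ethyl group and the formal positive charge, and O3, singly bonded to N6, carries the formal negative charge. The other molecule, `CCC[C:2]#[N:1]`, is a straight four-carbon nitrile, with a propyl group on C2 and a triple bond from C2 to N1.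

The right side holds one molecule, `CCC[C:2]1=[N:1][CH2:8][N:6](CC)[O:3]1`, a neutral five-membered ring made of C2, N1, C8, N6 and O3. C8-N1 is a new bond, from the methylene end of the nitrone to the nitrogen of the cyano group. O3-C2 is a new bond, from the nitrone oxygen to the carbon of the cyano group. C8-N6 drops to a single bond. N1-C2 goes from a triple bond to a double bond, the one double bond in the ring. N6 and O3 carry no formal charge on this side. No pair of bonded atoms comes apart outright.

Both reaction energies are differences between the separate, relaxed molecules of the two sides, product side less reactant side; in this class two molecules become one; energies, geometries and harmonic frequencies alike come from B3LYP-D3(BJ)/def2-SVP, gas phase. The correction of this step is +3.6 kcal/mol: its reaction energy is -25.9 kcal/mol in electronic energy and -22.3 kcal/mol with zero-point energy. Zero-point energy is what vibrations hold even at absolute zero; one molecule made from two has more vibrations than the two had together. Over all 22,029 computed steps in which two molecules become one, whatever their class, none larger than 28 non-hydrogen atoms, +4.5 kcal/mol is the median correction, and from +3.4 kcal/mol to +5.6 kcal/mol lie four in five; for a step whose class is not counted, that gives: electronic reaction energy plus 4.5 kcal/mol, margin 1.1 kcal/mol. That count is mostly of cycloadditions, though, and a whole class of any kind can lie outside its margin. In this class by itself 67 steps are counted: a median correction of +3.6 kcal/mol, with four in five from +3.3 kcal/mol to +3.8 kcal/mol; the step told here stands inside that range. The reaction energy with zero-point energy of a further step of this class is estimated by its electronic reaction energy plus 3.6 kcal/mol, the margin being 0.3 kcal/mol, that range's farthest reach from its median; the two margins come from how far the corrections scatter; the error of the level itself is in neither. Here the rule by the count of molecules yields -21.4 kcal/mol and the calculation -22.3 kcal/mol: a gap of 0.9 kcal/mol, inside that rule's margin of 1.1 kcal/mol. The class's rule on this step: -25.9 kcal/mol plus 3.6 kcal/mol gives -22.3 kcal/mol, which is the computed value to the tenth; on this step the class's rule is the closer of the two.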